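The bonds that have to be made and broken can all be read off the labelled atoms of this step: `C[CH2:9][C:4](O)(O)[CH2:1][CH:8]=O>>O[C:4](O)=[CH2:1].C[CH2:9][CH:8]=O`. By its class are meant the steps of two public data sets, computed anew, that share its pattern of bonds formed, broken and changed in order between the same elements. What do you have on the left? One open chain, with no ring in it as drawn. Walk along it from the methyl end: a methyl group, then C9, a methylene carbon; then C4, which carries two hydroxyl groups; then C1, a second methylene carbon; and at the end C8, the aldehyde carbon, with its one hydrogen and its double bond to oxygen.

Which atoms react? Four of them, C9, C4, C1 and C8, in a row along the chain. How many bonds change? Two bonds break, C4-C9 and C1-C8, and one forms, C9-C8. A fourth bond, C4-C1, stays in place and rises to a double bond. Where do the two breaking bonds stand? Both are carbon-carbon single bonds, one on each side of C4-C1. And what joins C9 to C8 in the reactant? As drawn, they stand three bonds apart, with C4 and C1 between them. At the saddle point the reacting atoms form a ring of four atoms: C9, C4, C1 and C8, in that sequence around the ring. The bonds to oxygen and to hydrogen stay as they are.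

What comes out? Two molecules. The new bond C9-C8 gives `C[CH2:9][CH:8]=O`, propanal, where the aldehyde carbon C8 now bears C9 and its methyl group. The other product, `[CH2:1]=[C:4](O)O`, has the new double bond C4-C1, with two hydroxyl groups on C4 and two hydrogens on C1.

Electronic energies in the gas phase, barriers from the minimum at the reactant end of the path; both levels on geometries from B3LYP-D3(BJ)/def2-SVP. Between B3LYP/def2-SVP and B3LYP-D3(BJ)/def2-SVP this step's barrier moves by -1.3 kcal/mol: from 79.0 kcal/mol to 77.7 kcal/mol. That move has a median of -0.5 kcal/mol in its class (413 steps computed alike) and runs from -1.3 kcal/mol to +0.1 kcal/mol in eight of ten: this step lies at the lower edge of that span. The class's median move, -0.5 kcal/mol, is small: what counts on a next step of this class computed alike is the allowance: the barrier at B3LYP/def2-SVP with the median added came within 0.8 kcal/mol of the barrier at B3LYP-D3(BJ)/def2-SVP in eight of ten or more of these steps. This step's own sum, 78.5 kcal/mol, misses its barrier at B3LYP-D3(BJ)/def2-SVP by 0.8 kcal/mol: within the allowance; with nothing added the two barriers lie 1.3 kcal/mol apart; this step is one of the 413 steps counted.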